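In `CC/[CH:8]=[N+:6](/C)[O-:4]` the carbon C8 carries an ethyl group and one hydrogen, and it is double-bonded to N6, which bears a methyl group and the formally negative oxygen O4. In `C1CC1[C:9]#[CH:1]` the carbon C9 carries a cyclopropyl ring, and the terminal carbon C1 carries a hydrogen. Drawn in full, the step is `CC/[CH:8]=[N+:6](/C)[O-:4].C1CC1[C:9]#[CH:1]>>CC[C@H:8]1[N:6](C)[O:4][CH:1]=[C:9]1C1CC1`. As drawn, from left to right, this step is a 1,3-dipolar cycloaddition of a nitrone to an alkyne. Two bonds form, C8-C9 and O4-C1, and C8-N6 drops to a single bond. The triple bond between C9 and C1 appears as a double bond in the product. The product ring has five atoms: C8, N6, O4, C1 and C9.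

From the structures, the forecaster reasoned that an alkyne should react less readily than an activated alkene, since its in-plane pi bond would have to be deformed. It reasoned that the cyclopropyl group would activate the alkyne only weakly. The ethyl group on C8 was thought to add electron density that would do nothing for the orbital gap. The forecaster also reasoned that two pi bonds would give way to two sigma bonds. Closing the ring from a linear alkyne should release more energy than the matching alkene case would.

For what follows, unless the sentence names something else, read every energy as electronic energy at ωB97M-V/def2-TZVP on geometries from B3LYP-D3(BJ)/def2-SVP in the gas phase and every barrier as measured from the separated molecules. The calculation arrives at a barrier that comes to 15.9 kcal/mol in electronic energy above the separated molecules at ωB97M-V/def2-TZVP//B3LYP-D3(BJ)/def2-SVP in the gas phase. The blind forecast of 20.5 kcal/mol for the barrier in electronic energy above the separated molecules at ωB97M-V/def2-TZVP//B3LYP-D3(BJ)/def2-SVP in the gas phase was 4.6 kcal/mol too high.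

That figure is only the first of several for the same saddle point. With zero-point energy included, the step shows a barrier that comes to 16.9 kcal/mol in electronic energy with zero-point energy above the separated molecules at ωB97M-V/def2-TZVP//B3LYP-D3(BJ)/def2-SVP in the gas phase. The next term counts the heat taken up at constant pressure on the way to the saddle point, with the motion of the atoms included. In enthalpy, the step has a barrier that comes to 16.5 kcal/mol in enthalpy above the separated molecules at ωB97M-V/def2-TZVP//B3LYP-D3(BJ)/def2-SVP in the gas phase. On the smaller basis, the barrier, counted from the separated molecules, moves by 0.6 kcal/mol when enthalpy takes the place of electronic energy at B3LYP-D3(BJ)/def2-SVP in the gas phase: the two values count as about the same.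

Free energy comes next, and the step has a barrier that comes to 28.9 kcal/mol in free energy (harmonic, 1 atm) above the separated molecules at ωB97M-V/def2-TZVP//B3LYP-D3(BJ)/def2-SVP in the gas phase. The corresponding shift is plain from the geometry level: the barrier, counted from the separated molecules, rises by 13.0 kcal/mol when free energy (harmonic, 1 atm) takes the place of electronic energy at B3LYP-D3(BJ)/def2-SVP in the gas phase. The treatment of the low modes brings a barrier that comes to 29.9 kcal/mol in free energy (low modes after Grimme, 1 atm) above the separated molecules at ωB97M-V/def2-TZVP//B3LYP-D3(BJ)/def2-SVP in the gas phase. The last choice is the standard state. In the harmonic treatment it brings a barrier that comes to 27.0 kcal/mol in free energy (harmonic, 1 M) above the separated molecules at ωB97M-V/def2-TZVP//B3LYP-D3(BJ)/def2-SVP in the gas phase. With the low-mode treatment it brings a barrier that comes to 28.0 kcal/mol in free energy (low modes after Grimme, 1 M) above the separated molecules at ωB97M-V/def2-TZVP//B3LYP-D3(BJ)/def2-SVP in the gas phase.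

There remains the place where the step leads. The step shows a reaction energy of -40.2 kcal/mol in electronic energy between the minima at the two ends of the path at B3LYP-D3(BJ)/def2-SVP in the gas phase. It also shows a reaction energy of -42.5 kcal/mol in electronic energy between the minima at the two ends of the path at ωB97M-V/def2-TZVP//B3LYP-D3(BJ)/def2-SVP in the gas phase. The calculation adds a reaction energy of -47.8 kcal/mol in electronic energy between the separate, relaxed molecules of the two sides at ωB97M-V/def2-TZVP//B3LYP-D3(BJ)/def2-SVP in the gas phase. The blind forecast of -36.0 kcal/mol for the reaction energy in electronic energy between the separate, relaxed molecules of the two sides at ωB97M-V/def2-TZVP//B3LYP-D3(BJ)/def2-SVP in the gas phase was 11.8 kcal/mol too high.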